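Let us put the whole step on the board: `C=CC[N+:3](=[CH2:2])[O-:8].CN(C)/[CH:9]=[CH:4]/C#N>>C=CC[N:3]1[CH2:2][C@H:9](N(C)C)[C@@H:4](C#N)[O:8]1`. On the left, C2 is a methylene end double-bonded to N3. N3 carries the allyl group and O8, with a formal plus on N3 and a formal minus on O8. On the other partner, C9 bears the dimethylamino group, C4 bears the cyano group, and a double bond joins the two carbons. Two bonds form, C2-C9 and O8-C4. C2-N3 drops to a single bond, and so does C9-C4. The product has a five-membered ring made of N3, C2, C9, C4 and O8. The path we follow is the exo one.

As drawn, from left to right, this step is a 1,3-dipolar cycloaddition of a nitrone to an alkene.

What might we ask of the structures alone? The forecaster reasoned, mistakenly, that the dimethylamino group should make C9 electron-rich and nucleophilic toward C2; the group in fact makes the far carbon, C4, the nucleophilic one. From that mistaken premise, it reasoned that this attack should lower the barrier relative to an unactivated alkene. The forecaster thought that charge separation should build at the saddle point, and that the two groups should compensate it only in part. It expected the lost conjugation between the amino and cyano groups to cost some stabilization. For the far end of the path, the forecaster argued that two pi bonds becoming two sigma bonds should release much energy. It expected the new ring, the weak nitrogen-oxygen bond and the sacrificed conjugation of the alkene to give some of that back.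

How high is the climb, then? The level is ωB97M-V/def2-TZVP//B3LYP-D3(BJ)/def2-SVP in the gas phase, the energies are given in electronic energy and a barrier is counted from the separated molecules, unless something else is named. The calculation arrives at a 24.4 kcal/mol barrier above the separated molecules, in electronic energy at ωB97M-V/def2-TZVP//B3LYP-D3(BJ)/def2-SVP in the gas phase. The blind forecast of 14.0 kcal/mol for the barrier in electronic energy above the separated molecules at ωB97M-V/def2-TZVP//B3LYP-D3(BJ)/def2-SVP in the gas phase turned out 10.4 kcal/mol too low.

Now we hold the geometries fixed and swap only the method. Keeping the structures of the saddle point and of the minima on both sides as B3LYP-D3(BJ)/def2-SVP gave them, the barrier in electronic energy above the separated molecules in the gas phase is 18.9 kcal/mol at B3LYP-D3(BJ)/def2-SVP, 18.1 kcal/mol at B3LYP-D3(BJ)/6-31G(d), 26.5 kcal/mol at M06-2X/def2-TZVP and 24.4 kcal/mol at ωB97M-V/def2-TZVP. Two of these we set beside the method that made the geometries. Set against B3LYP-D3(BJ)/def2-SVP, B3LYP-D3(BJ)/6-31G(d)//B3LYP-D3(BJ)/def2-SVP moves the barrier, counted from the separated molecules, by 0.8 kcal/mol: the two values count as about the same; both barriers are in electronic energy in the gas phase. Set against B3LYP-D3(BJ)/def2-SVP, M06-2X/def2-TZVP//B3LYP-D3(BJ)/def2-SVP raises the barrier, counted from the separated molecules, by 7.6 kcal/mol; both barriers are in electronic energy in the gas phase.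

Last, we surround the molecules and the saddle point with a continuum. The barrier, counted from the separated molecules, rises by 4.1 kcal/mol on the way from the gas phase into a conductor-like polarizable continuum model of acetonitrile, at B3LYP-D3(BJ)/def2-SVP, in electronic energy. The barrier, counted from the separated molecules, rises by 3.5 kcal/mol on the way from the gas phase into the SMD (solvation model based on density) continuum model of acetonitrile, at B3LYP-D3(BJ)/def2-SVP, in electronic energy. We try a second solvent in the same two ways. The barrier, counted from the separated molecules, rises by 2.3 kcal/mol on the way from the gas phase into a conductor-like polarizable continuum model of toluene, at B3LYP-D3(BJ)/def2-SVP, in electronic energy. The barrier, counted from the separated molecules, rises by 2.8 kcal/mol on the way from the gas phase into the SMD (solvation model based on density) continuum model of toluene, at B3LYP-D3(BJ)/def2-SVP, in electronic energy.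

Where does the step lead? The path closes with a reaction energy that comes to -1.8 kcal/mol between the minima at the two ends of the path, in electronic energy at B3LYP-D3(BJ)/def2-SVP in the gas phase. We then read a reaction energy that comes to -11.2 kcal/mol between the minima at the two ends of the path, in electronic energy at ωB97M-V/def2-TZVP//B3LYP-D3(BJ)/def2-SVP in the gas phase. We also have a reaction energy that comes to -20.6 kcal/mol between the separate, relaxed molecules of the two sides, in electronic energy at ωB97M-V/def2-TZVP//B3LYP-D3(BJ)/def2-SVP in the gas phase. The blind forecast of -26.0 kcal/mol for the reaction energy in electronic energy between the separate, relaxed molecules of the two sides at ωB97M-V/def2-TZVP//B3LYP-D3(BJ)/def2-SVP in the gas phase turned out 5.4 kcal/mol too low.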